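Here is the reaction as drawn: `c1(F)c(N2CC([N:9](C)C)(C2)C)cc2n(C3CC3)cc(C(O)=O)c(=O)c2c1.[CH3:7][Br:1]>>N1(CC([N+:9](C)([CH3:7])C)(C1)C)c1cc2c(c(c(C(=O)O)cn2C2CC2)=O)cc1F.[Br-:1]`. N9 carries two methyl groups and one ring carbon, and that ring carbon bears a methyl group of its own. The substrate has a four-membered ring with a nitrogen in it, and that nitrogen is joined to a fused ring system carrying fluorine and a carboxylic acid group. C7 carries three hydrogens and Br1. In the product N9 bears four carbons and a formal positive charge, and Br1 stands alone as bromide. N9-C7 forms and C7-Br1 breaks.

The step is a displacement of halide from an alkyl halide by a tertiary amine.

How high is the barrier of this step? In which kind of energy, and counted from what? A word on the numbers: barriers start from the separated molecules, as gas-phase electronic energy, save where noted. OrbMol v2 (a neural network potential) produced both energies and geometries. This step has a barrier of 24.3 kcal/mol in electronic energy above the isolated molecules. The path started from one initial conformer.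

How does that figure look once the vibrations enter the count? The low modes here are treated after Grimme: each vibration's entropy lies between that of a harmonic oscillator and that of a free rotor, the softer the vibration the closer to the rotor, and zero-point energy and enthalpy stay harmonic. Free energy (Grimme's treatment of low modes, 298 K, 1 atm) in place of electronic energy raises the barrier measured from the separated molecules by 13.9 kcal/mol. That leaves the step with a barrier of 38.2 kcal/mol in free energy above the separate molecules.

Then the count itself: does it begin with the two molecules apart, or with the substrate and the bromomethane lying together in a minimum on the reactant side? The saddle point shows a barrier of 31.1 kcal/mol in electronic energy above the partners' complex. The electronic barrier is 6.8 kcal/mol higher from the complex of both partners than from the separated molecules. The same saddle point also has a barrier of 33.3 kcal/mol in free energy above the complex of both partners. The potential mimics ωB97M-V in def2-TZVPD.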